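`FC(F)(F)[C@@H:6]([CH2:9][CH:3]=[CH2:8])[CH:2]=[CH2:1]>>FC(F)(F)/[CH:6]=[CH:2]\[CH2:1][CH2:8][CH:3]=[CH2:9]`

`CS[C@H:6]([CH2:9][CH:3]=[CH2:8])[CH:2]=[CH2:1]>>CS/[CH:6]=[CH:2]\[CH2:1][CH2:8][CH:3]=[CH2:9]`

The pair shown is made of two reactions of a single class: from left to right as drawn, a Cope rearrangement each time.

The single change between the two structures is the group on C6: a trifluoromethyl group, bound through its carbon, in the trifluoromethyl member, and a methylthio group, bound through its sulfur, in the methylthio member. On the left-hand side of each reaction stands an open-chain diene in which C6 carries that group, one hydrogen, a vinyl unit made of C2 and C1, and an allyl unit made of C9, C3 and C8. The double bonds there lie between C2 and C1 and between C8 and C3. On the right-hand side stands another open-chain diene, with the chain running from C6 through C2, C1, C8 and C3 to C9. In both members, C8-C1 forms and C9-C6 breaks. C3-C9 rises to a double bond, as does C6-C2, while C8-C3 drops to a single bond, as does C2-C1. The varied group stands directly on an atom whose bonds change, on both sides: on the left, C6 is the carbon bonded to C9; on the right, C6 is one end of the double bond to C2.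

The four numbers rest on the structures optimised in the gas phase; for both members the reaction energy is taken between the reactant and the product, each at its lowest located minimum, right-hand side less left-hand side; neither the kind of energy nor the level changes: each number is an electronic reaction energy at B3LYP-D3(BJ)/def2-SVP; a difference of 1.0 kcal/mol or less is too close to call; above that, the lower reaction energy is the more negative or less positive one.

In the gas phase the reaction energy of the trifluoromethyl member is 1.6 kcal/mol and that of the methylthio member -1.8 kcal/mol, so that the methylthio member lies 3.4 kcal/mol lower.

Taken in a conductor-like polarizable continuum model of toluene, the reaction energy is 1.5 kcal/mol in the trifluoromethyl member's case and -2.0 kcal/mol in the methylthio member's; the difference comes to 3.5 kcal/mol, and the lower value belongs to the methylthio member.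

The difference, the methylthio member's reaction energy less the trifluoromethyl member's, is what a formal exchange would cost or give: the methylthio member's reaction forwards together with the trifluoromethyl member's backwards.

Between the gas phase and the conductor-like model of toluene the shifts in reaction energy are -0.1 kcal/mol for the trifluoromethyl member, -0.2 kcal/mol for the methylthio member; that takes the difference from -3.4 kcal/mol to -3.5 kcal/mol: a change of 0.1 kcal/mol.

In this class, where 218 pairs of 172 reactions are counted, a pair's difference changes by a median of 0.2 kcal/mol, against 0.1 kcal/mol for a reaction energy alone, both as sizes; in eight pairs out of ten the change is 0.4 kcal/mol or less; of 157 pairs with a lower member in the gas phase, that member is still the lower in the conductor-like model of toluene in 153, the other one in none, and the call is too close in 4; this pair is part of that count.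

On a further pair from this class, take the difference as it stands in the gas phase and use that value in the conductor-like model of toluene: eight pairs out of ten stay within 0.4 kcal/mol; of the 157 ranked pairs the ranking survives in 153; here the difference is no steadier than a single reaction energy, whose median shift is 0.1 kcal/mol against 0.2 kcal/mol; the 0.4 kcal/mol reflects how the differences scatter, not how accurate the continuum model is.

In this pair the difference changes by 0.1 kcal/mol, within the rule's 0.4 kcal/mol; the methylthio member stays the lower member, in the gas phase and in the conductor-like model of toluene.

How often such an estimate holds was counted on some computed cases of the class; for further cases it may hold less often.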